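You asked: how high is the barrier for this step, and what exactly does that number mean?

Start with the drawing, `Fc1c(F)c(F)c([N:4]=[N+:8]=[N-:5])c(F)c1F.C[C:3]#[C:7]c1ccoc1>>C[c:3]1[n:4](-c2c(F)c(F)c(F)c(F)c2F)[n:8][n:5][c:7]1-c1ccoc1`, and look at what sits on the reacting atoms. N4, the azide nitrogen attached to the ring, carries a pentafluorophenyl group. N8 is the central nitrogen, and N5 is the terminal nitrogen with nothing else attached. On the alkyne, C3 bears a methyl group and C7 bears a furan ring. The new bonds are N4-C3 and N5-C7, and they close a five-membered ring made of C3, N4, N8, N5 and C7.

The step drawn here, read from left to right, is a 1,3-dipolar cycloaddition of an azide to an alkyne.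

Before any calculation, what could one say from these structures? The forecaster reasoned that the pentafluorophenyl group would make the azide a better electrophilic partner. It expected the methyl and furyl groups to push electron density into the triple bond and improve the match between the partners. The forecaster thought these effects should reduce the barrier, and it reasoned that two substituted alkyne ends and a bending azide would still make the step demanding. For the overall energy, the forecaster reasoned that a triple bond and a cumulated azide would give way to two single bonds and an aromatic ring. It expected the step to run strongly downhill, and it thought that twisted substituents in the product would give some of that energy back.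

Now to the meaning of the word. One saddle point can be quoted as several numbers, each correct for its own choices, so we first fix those choices. What follows is electronic energy at ωB97M-V/def2-TZVP on geometries from B3LYP-D3(BJ)/def2-SVP in the gas phase, with each barrier counted from the separated molecules, wherever nothing else is named.

On that convention, the step faces a barrier of 19.2 kcal/mol at ωB97M-V/def2-TZVP//B3LYP-D3(BJ)/def2-SVP in the gas phase, in electronic energy, above the separated molecules. As to the climb itself, the blind forecast of 21.5 kcal/mol for the barrier in electronic energy above the separated molecules at ωB97M-V/def2-TZVP//B3LYP-D3(BJ)/def2-SVP in the gas phase turned out 2.3 kcal/mol too high.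

Next, keep the structures in place and vary only the method that supplies the energy. On the geometries optimised at B3LYP-D3(BJ)/def2-SVP, the saddle point's and those of the minima on both sides, the barrier in electronic energy above the separated molecules in the gas phase comes to 13.4 kcal/mol at B3LYP-D3(BJ)/def2-SVP, 19.3 kcal/mol at M06-2X/6-311+G(d,p), 14.0 kcal/mol at PBE0-D3(BJ)/def2-SVP, 18.9 kcal/mol at ωB97X-D/6-311+G(d,p) and 19.2 kcal/mol at ωB97M-V/def2-TZVP.

Each of these can be set against the starting level, one pair at a time. For the first pair, from B3LYP-D3(BJ)/def2-SVP to M06-2X/6-311+G(d,p)//B3LYP-D3(BJ)/def2-SVP the barrier, counted from the separated molecules, rises by 5.9 kcal/mol; both barriers are in electronic energy in the gas phase. The second pair is this: from B3LYP-D3(BJ)/def2-SVP to PBE0-D3(BJ)/def2-SVP//B3LYP-D3(BJ)/def2-SVP the barrier, counted from the separated molecules, moves by 0.6 kcal/mol: the two values count as about the same; both barriers are in electronic energy in the gas phase. Finally, from B3LYP-D3(BJ)/def2-SVP to ωB97X-D/6-311+G(d,p)//B3LYP-D3(BJ)/def2-SVP the barrier, counted from the separated molecules, rises by 5.5 kcal/mol; both barriers are in electronic energy in the gas phase.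

That leaves the question of where the step leads. The path ends at a reaction energy of -66.8 kcal/mol at ωB97M-V/def2-TZVP//B3LYP-D3(BJ)/def2-SVP in the gas phase, in electronic energy, between the minima at the two ends of the path. The starting level gives a reaction energy of -62.8 kcal/mol at B3LYP-D3(BJ)/def2-SVP in the gas phase, in electronic energy, between the minima at the two ends of the path. The calculation also provides a reaction energy of -70.7 kcal/mol at ωB97M-V/def2-TZVP//B3LYP-D3(BJ)/def2-SVP in the gas phase, in electronic energy, between the separate, relaxed molecules of the two sides. The blind forecast of -62.0 kcal/mol for the reaction energy in electronic energy between the separate, relaxed molecules of the two sides at ωB97M-V/def2-TZVP//B3LYP-D3(BJ)/def2-SVP in the gas phase turned out 8.7 kcal/mol too high.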